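The bonds to make and break, by their atom labels, come straight off the drawing: `CC(=O)[N-:8][N+:6](C)=[CH2:3].FC(F)(F)[C:5]#[CH:2]>>CC(=O)[N:8]1[N:6](C)[CH2:3][CH:2]=[C:5]1C(F)(F)F`. The step drawn here, read from left to right, is a 1,3-dipolar cycloaddition of an azomethine imine to an alkyne.

On the left stands the azomethine imine, `[CH2:3]=[N+:6](C)[N-:8]C(C)=O`, with an open chain of three atoms: C3, N6 and N8. C3 is a methylene end, doubly bonded to N6. N6 carries a methyl group and the formal positive charge. N8 carries the formal negative charge and an acetyl group, joined through its carbonyl carbon. The partner, `[CH:2]#[C:5]C(F)(F)F`, is an alkyne with the triple bond C2-C5: C2 is the end carbon and bears one hydrogen, and C5 bears a trifluoromethyl group. On the right stands `CC(=O)[N:8]1[C:5](C(F)(F)F)=[CH:2][CH2:3][N:6]1C`, a neutral five-membered ring with two nitrogens side by side and one carbon-carbon double bond. Two bonds form: C3-C2 joins the methylene end to the hydrogen-bearing alkyne carbon, and N8-C5 joins the acetyl-bearing nitrogen to the carbon with the trifluoromethyl group. No bond breaks outright. C3-N6 drops to a single bond, and C2-C5 is the double bond of the ring in the product. Both formal charges are gone on the product side. C5 has three neighbours there: N8, C2 and the trifluoromethyl carbon.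

Reaction energies are differences between the separate, relaxed molecules of the two sides; all energies are electronic energies in the gas phase; the geometries come from B3LYP-D3(BJ)/def2-SVP and stay the same at both levels. This step's reaction energy is -62.7 kcal/mol at M06-2X/def2-TZVP and -65.3 kcal/mol at ωB97M-V/def2-TZVP: a shift of -2.6 kcal/mol. In this class, with 137 steps counted, shifts run from -4.0 kcal/mol to -2.5 kcal/mol in eight cases of ten, with a median of -3.2 kcal/mol; among those counted, this step lies inside that span. For a further step of this class, its reaction energy at M06-2X/def2-TZVP less 3.2 kcal/mol stands for the one at ωB97M-V/def2-TZVP; 0.8 kcal/mol is the margin (how far that span reaches from its median); it is the shift's spread that the margin measures: how near either level comes to the true value is another matter. On this step: -62.7 kcal/mol less 3.2 kcal/mol gives -65.9 kcal/mol, against -65.3 kcal/mol at ωB97M-V/def2-TZVP, 0.6 kcal/mol away, inside the margin.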